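`C[N-:7][N+:9]#[C:4]C(F)(F)F.C[C:3](CO)=[CH2:6]`

I start with the bonds. C4-C3 forms. N7-C6 forms. Those are the two new bonds, and nothing is marked as breaking. I write down what I have.

One partner is `C[N-:7][N+:9]#[C:4]C(F)(F)F`. N7 carries a methyl group and a formal negative charge. N9 carries the formal positive charge and is drawn with a triple bond to C4. C4 bears the trifluoromethyl group. So the three reacting atoms of this partner lie in a row, N7, N9, C4, and the two ends are the ones that get new neighbours.

The other partner is `C[C:3](CO)=[CH2:6]`. C3 bears a methyl group and a hydroxymethyl group. C6 is the methylene end of the double bond.

The product is `C[N:7]1[N:9]=[C:4](C(F)(F)F)[C@@:3](C)(CO)[CH2:6]1`. I trace its ring: N7, N9, C4, C3, C6, and round to N7 again. Five atoms. In the drawing C4-N9 drops to a double bond, and C3-C6 drops to a single bond. C3 now has four different neighbours, so it is a stereocentre. The carbon with the trifluoromethyl group has joined the substituted carbon of the alkene, and the nitrogen with the methyl group has joined the methylene end.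

At the saddle point the reacting atoms form a ring of five atoms. That much I take as given.

Now my questions. Where do the atoms of the two new bonds stand at the reactant end of the path? Where along the path does the transition state lie? How high is it? Do the bonds change in one go or in separate stages? And where do C4-C3 and N7-C6 stand at the product end?

I need conventions before any number. On energies, barriers are counted from the complex of the two partners; unless something else is named they are given in electronic energy, in the gas phase, at B3LYP-D3(BJ)/def2-SVP. On bonding, the bond orders are of Wiberg's kind, in the IAO basis.

I begin at the reactant end and look at the two gaps that have to close. The calculation finds that at 2% of the stretch of the path in which the bonds change the electronic energy at B3LYP-D3(BJ)/def2-SVP in the gas phase is 6.7 kcal/mol above the complex of the two partners, with C4-C3 at 2.70 Å (bond order 0.05), N7-C6 at 2.72 Å (0.05).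

Next I look for the top. According to the computed path, the transition state comes at 31% of the stretch of the path in which the bonds change. In the same terms, judged by how far the bond changes have come, the transition state is early.

How high is that top? The path's own level yields a barrier in electronic energy above the complex of the two partners at B3LYP-D3(BJ)/def2-SVP in the gas phase that comes to 9.7 kcal/mol. On the same geometry, the second level yields a barrier in electronic energy above the complex of the two partners at ωB97M-V/def2-TZVP//B3LYP-D3(BJ)/def2-SVP in the gas phase that comes to 13.1 kcal/mol.

Now the question of stages. I follow all the changing bonds through the stretch, and along the path the bonds change in one stage. For the two new bonds I note the midpoints of their change: C4-C3 reaches half of its change at 51% of the stretch of the path in which the bonds change, and N7-C6 reaches half of its change at 54% of that stretch.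

What remains is the product end. I look at the same two bonds and at the energy there: at 99% of the stretch of the path in which the bonds change the electronic energy at B3LYP-D3(BJ)/def2-SVP in the gas phase is 45.2 kcal/mol below the complex of the two partners, with C4-C3 at 1.63 Å (bond order 0.93), N7-C6 at 1.64 Å (0.90).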